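Take the step as drawn: `C#C[C:6](=[O:1])[NH:3][C:2](C)(C)[CH2:8][OH:10]>>C#C[C:6]1([OH:1])[NH:3][C:2]1(C)C.[O:10]=[CH2:8]`. The forecaster thought of a fragmentation: the hydroxymethyl arm would leave as formaldehyde, and the rest would close up into a three-membered ring.

The drawing itself is easy to read. C6 carries the alkyne, the carbonyl oxygen O1 and N3. N3 is joined to C2, and C2 carries two methyl groups and C8. C8 carries O10, and O10 carries H10. Two bonds form and two break: C2-C8 breaks, O10-H10 breaks, C2-C6 forms and O1-H10 forms. C8-O10 rises to a double bond in the formaldehyde, and C6-O1 drops to a single bond. The new ring holds C2, N3 and C6, and C6 ends up with a hydroxyl group and the alkyne.

The forecaster pictured H10, O10, C8, C2, C6 and O1 as a six-atom cycle. It reasoned that closing the small ring would be uphill and that no alkene or conjugated product would make up for it. The forecaster judged formaldehyde to be a poor leaving fragment. It expected the lost amide conjugation to add to the bill. The forecaster thought the two methyl groups on C2 and the alkyne on C6 would help only slightly. The barrier should therefore carry the whole cost of the ring and the lost conjugation. The forecaster expected a late transition state, with the cost of the ring already built in. C2-C8 should be largely broken at that point, and O1-H10 should be close to formed.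

Now for the calculation. For the numbers, what follows is electronic energy at B3LYP-D3(BJ)/def2-SVP in the gas phase wherever nothing else is named, with each barrier counted from the minimum at the reactant end of the path. The path runs in one stage, and the saddle point has a single imaginary frequency of 1090i cm-1. Start with the two ends of the path: the step carries a 50.6 kcal/mol reaction energy in electronic energy between the minima at the two ends of the path at B3LYP-D3(BJ)/def2-SVP in the gas phase. The climb between them is computed as a barrier of 79.5 kcal/mol in electronic energy above the minimum at the reactant end of the path at B3LYP-D3(BJ)/def2-SVP in the gas phase. The blind forecast of 58.0 kcal/mol for the barrier in electronic energy above the minimum at the reactant end of the path at B3LYP-D3(BJ)/def2-SVP in the gas phase lies 21.5 kcal/mol under the calculated value.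

Next, the geometry of the saddle point, one bond at a time. The carbon-carbon bond to the arm runs from a C2-C8 distance of 1.56 Å at the reactant end of the path to a C2-C8 distance of 2.26 Å at the transition state. The forecast of 2.15 Å for C2-C8 is 0.11 Å shorter than the calculated value and counts as a hit.

The migrating hydrogen ends at an O1-H10 distance of 0.98 Å at the product end of the path, and the optimised saddle point has an O1-H10 distance of 1.16 Å at the transition state. On that distance, the forecast of 1.15 Å for O1-H10 is 0.01 Å shorter than the calculated value and counts as a hit. At the hydroxyl end the stretch runs from an O10-H10 distance of 0.98 Å at the reactant end of the path to an O10-H10 distance of 1.24 Å at the transition state. The closing ring bond stands at a C2-C6 distance of 1.92 Å, and the product end of the path has a C2-C6 distance of 1.52 Å at the product end of the path.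

A word on terms before going on: by bond order is meant the Wiberg bond order in the IAO basis, by charge the IAO charge. At the saddle point, the bond order of C2-C8 at the transition state, 0.35, and that of O10-H10, 0.39, are about the same, and the bond order of C2-C6 at the transition state, 0.41, is smaller than that of O1-H10, 0.47. The formaldehyde unit shows a C8-O10 bond order of 1.45 at the transition state, and the old carbonyl shows a C6-O1 bond order of 1.29.

The motion across the saddle comes next. Of the stretching of the four forming and breaking bonds in the imaginary mode, O10-H10 makes up 53%, and of the stretching of the four forming and breaking bonds in the imaginary mode, O1-H10 makes up 45%. Along the path O10-H10 and O1-H10 change together, and at the transition state, O10-H10 and O1-H10 are about equally far along.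

The charges on the hydroxyl oxygen set a charge of -0.55 e on O10 at the reactant end of the path beside a charge of -0.45 e on O10 at the transition state. The arm's carbon pairs a charge of -0.03 e on C8 at the reactant end of the path with a charge of 0.05 e on C8 at the transition state.

Bond by bond, C2-C6 has covered 46% of the way to its product bond order, and C2-C8 has covered 63% of the way to its product bond order. The four forming and breaking bonds have made 54% of their change in bond order on average. As for where the saddle point stands on the path, the blind forecast that the transition state would be late does not hold: the saddle point is central.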